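In `COC(=O)[c:1]1c(=O)o[cH:5][cH:4][cH:8]1.C/[CH:2]=[CH:3]/C>>COC(=O)[C@@:1]12C(=O)O[C@@H:5]([CH:4]=[CH:8]1)[C@H:3](C)[C@H:2]2C` two bonds have to be made, C1-C2 and C5-C3. The step drawn here, read from left to right, is a Diels-Alder reaction of a 2-pyrone with an alkene. The pyrone is `COC(=O)[c:1]1[cH:8][cH:4][cH:5]oc1=O`, a six-membered ring of five carbons and one oxygen. The ring oxygen is bonded on one side to C5, which carries one hydrogen, and on the other side to a lactone carbonyl carbon. That carbonyl carbon is bonded to C1, which carries the methyl ester group. From C1 the ring runs on through C8 and C4 back to C5, and C8 and C4 each carry one hydrogen. As drawn, the ring has its double bonds at C1-C8 and C4-C5, with the single bond C8-C4 between them. The alkene is `C/[CH:2]=[CH:3]/C`, with its double bond at C2-C3. C2 and C3 each carry one hydrogen and one methyl group, and the two methyl groups stand trans across that double bond. C1-C8, C4-C5 and C2-C3 each drop to a single bond, and C8-C4 rises to a double bond. The product is `COC(=O)[C@:1]12[CH:8]=[CH:4][C@H:5](OC1=O)[C@H:3](C)[C@H:2]2C`. Its new six-membered carbocycle runs through C1, C2, C3, C5, C4 and C8, and the lactone bridges C1 and C5. C1 now bears four carbons and no hydrogen: the ester carbon, the lactone carbonyl carbon, C8 and C2. C5 now bears its hydrogen, the ring oxygen, C4 and C3. B3LYP-D3(BJ)/def2-SVP for energies, geometries and harmonic frequencies alike, ideal gases at 298.15 K and 1 atm each; in this class two molecules meet at the saddle point, and barriers count from the separated molecules. Zero-point energy, thermal enthalpy and entropy all change on the way up; the first two changes, and minus the temperature times the third, make the electronic barrier a free energy of activation. A correction of +15.1 kcal/mol leads from this step's barrier of 14.7 kcal/mol in electronic energy to 29.8 kcal/mol in free energy. At the saddle point the two partners travel and tumble as one body; the free motion that is lost shows in the entropy term, +14.3 kcal/mol by itself. In the 180 steps counted for this class the median correction is +15.5 kcal/mol, four in five from +14.8 kcal/mol to +16.3 kcal/mol; this step's correction lies inside that range. Adding 15.5 kcal/mol to the electronic barrier of each of these steps gave the one in free energy to within 0.8 kcal/mol in at least four cases in five: the margin to keep. Checked on this step itself: 30.2 kcal/mol from the rule, 29.8 kcal/mol from the calculation, a distance of 0.4 kcal/mol, inside the margin.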